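The reaction drawn as `CC(C)O[C@H:7]1[CH:2]=[CH:8][S:6]1>>CC(C)O/[CH:7]=[CH:2]/[CH:8]=[S:6]` starts from a four-membered ring of C7, C2, C8 and S6. The isopropoxy group sits on C7 through its oxygen, so C7 carries that oxygen, S6, C2 and one hydrogen. C2 and C8 each bear one hydrogen and share the ring's double bond, and S6 bridges C8 back to C7 and carries no substituent of its own.

As drawn, from left to right, this step is a four-electron ring opening of a 2H-thiete.

On the right the ring is gone: S6-C7 breaks, C2-C7 rises to a double bond, C8-C2 drops to a single bond and S6-C8 rises to a double bond. This leaves the oxygen on one end of an open chain and the sulfur on the other.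

The saddle point of this step and the minima on both sides were optimised at B3LYP-D3(BJ)/def2-SVP, and every other level named below is a single point on those geometries. Two questions stay open from the structures alone. How high is the barrier to opening the ring, and how far does that number differ from one level to another? And how do the two ends of the step stand in energy at each level? The level is B3LYP-D3(BJ)/def2-SVP in the gas phase and the energies are given in electronic energy, unless something else is named; a barrier is counted from the reactant at its lowest located minimum.

Take the shifts first, one functional after another, and begin with the level that keeps the basis set of the geometry. Set against B3LYP-D3(BJ)/def2-SVP, ωB97X-D/def2-SVP//B3LYP-D3(BJ)/def2-SVP raises the barrier, counted from the reactant at its lowest located minimum, by 4.1 kcal/mol, both in electronic energy in the gas phase. The next level keeps that functional and takes another basis set. Set against B3LYP-D3(BJ)/def2-SVP, ωB97X-D/6-311+G(d,p)//B3LYP-D3(BJ)/def2-SVP raises the barrier, counted from the reactant at its lowest located minimum, by 4.4 kcal/mol, both in electronic energy in the gas phase. Another functional on that same basis set comes next. Set against B3LYP-D3(BJ)/def2-SVP, M06-2X/6-311+G(d,p)//B3LYP-D3(BJ)/def2-SVP raises the barrier, counted from the reactant at its lowest located minimum, by 5.0 kcal/mol, both in electronic energy in the gas phase. The last level has a functional and a basis set of its own. Set against B3LYP-D3(BJ)/def2-SVP, PBE0-D3(BJ)/def2-TZVP//B3LYP-D3(BJ)/def2-SVP raises the barrier, counted from the reactant at its lowest located minimum, by 3.4 kcal/mol, both in electronic energy in the gas phase.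

The barriers themselves come in the same order, starting from the level of the geometry. Opening the ring of `CC(C)O[C@H]1C=CS1` costs a barrier of 6.6 kcal/mol in electronic energy above the reactant at its lowest located minimum at B3LYP-D3(BJ)/def2-SVP in the gas phase. The same step then carries a barrier of 10.7 kcal/mol in electronic energy above the reactant at its lowest located minimum at ωB97X-D/def2-SVP//B3LYP-D3(BJ)/def2-SVP in the gas phase. Next comes a barrier of 10.9 kcal/mol in electronic energy above the reactant at its lowest located minimum at ωB97X-D/6-311+G(d,p)//B3LYP-D3(BJ)/def2-SVP in the gas phase. After it stands a barrier of 11.5 kcal/mol in electronic energy above the reactant at its lowest located minimum at M06-2X/6-311+G(d,p)//B3LYP-D3(BJ)/def2-SVP in the gas phase. The ring opening closes this series with a barrier of 10.0 kcal/mol in electronic energy above the reactant at its lowest located minimum at PBE0-D3(BJ)/def2-TZVP//B3LYP-D3(BJ)/def2-SVP in the gas phase.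

Now the two ends of the step, in the same order of levels. Passing from the ring to the open chain `CC(C)O/C=C/C=S` brings a -17.6 kcal/mol reaction energy in electronic energy between the separate, relaxed molecules of the two sides at B3LYP-D3(BJ)/def2-SVP in the gas phase. The step then shows a -14.1 kcal/mol reaction energy in electronic energy between the separate, relaxed molecules of the two sides at ωB97X-D/def2-SVP//B3LYP-D3(BJ)/def2-SVP in the gas phase. Next comes a -13.7 kcal/mol reaction energy in electronic energy between the separate, relaxed molecules of the two sides at ωB97X-D/6-311+G(d,p)//B3LYP-D3(BJ)/def2-SVP in the gas phase. After it stands a -13.5 kcal/mol reaction energy in electronic energy between the separate, relaxed molecules of the two sides at M06-2X/6-311+G(d,p)//B3LYP-D3(BJ)/def2-SVP in the gas phase. The ring opening closes this series with a -12.0 kcal/mol reaction energy in electronic energy between the separate, relaxed molecules of the two sides at PBE0-D3(BJ)/def2-TZVP//B3LYP-D3(BJ)/def2-SVP in the gas phase.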